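Which bonds have to be made and broken in `CC(=O)O/C(C)=[C:4]1/[CH2:3][C:7](=O)[O:5]1>>CC(=O)OC(C)=[C:4]=[CH2:3].O=[C:7]=[O:5]`?

C3-C7 and O5-C4 are the two bonds that break, and no pair of atoms that stands apart in the reactant gets a new bond. The step drawn here, read from left to right, is a loss of carbon dioxide from a 4-alkylidene beta-lactone to an allene.

The reactant holds a four-membered ring of C3, C4, O5 and C7. C3 is a methylene carbon, bonded to C4 and C7. C7 is the carbonyl carbon of the lactone: it bears a doubly bonded oxygen outside the ring and a single bond to the ring oxygen O5. C4 bears an exocyclic double bond to a carbon that carries a methyl group and an acetoxy group. Breaking C3-C7 and O5-C4 parts the ring into two molecules. C7 departs with its two oxygens as carbon dioxide, and C7-O5 rises to a double bond. C3-C4 also rises to a double bond, which makes C3 the methylene end of the allene. C4 is the allene's middle carbon, with a double bond on each side and no hydrogen. The opposite end of the allene carries the methyl and acetoxy groups.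

A solvent model enters by single points alone, on the geometries optimised in the gas phase; one level serves throughout, B3LYP-D3(BJ)/def2-SVP, and the energies are electronic; barriers are heights above the reactant at its lowest located minimum. This step's barrier is 48.5 kcal/mol in the gas phase and 48.4 kcal/mol in a conductor-like polarizable continuum model of toluene: a change of -0.1 kcal/mol. In the class as counted, 60 steps, the shift of the barrier has -1.1 kcal/mol as its median and -1.9 kcal/mol to -0.2 kcal/mol as the span of eight in ten; this step is one of the counted; it lies above that span. With a further step of the class in view, the barrier in the gas phase less 1.1 kcal/mol serves as the estimate of the one in the conductor-like model of toluene, plus or minus 0.9 kcal/mol, the farthest that the span runs from its median; the margin is as wide as the shift scatters in the class and says nothing of a model's accuracy; with 0.9 kcal/mol of margin on 1.1 kcal/mol, eight cases of ten share the sign of the shift, while its size runs from -1.9 kcal/mol to -0.2 kcal/mol. With this step's own numbers the rule reads 48.5 kcal/mol less 1.1 kcal/mol, or 47.4 kcal/mol; computed in the conductor-like model of toluene, the barrier is 48.4 kcal/mol, so that 1.0 kcal/mol lies between the two, outside the margin; without the 1.1 kcal/mol of the rule the gap is 0.1 kcal/mol, the smaller of the two: here the 1.1 kcal/mol takes the estimate further off.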